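As drawn, the two reactions share one partner, the enone `[CH2:6]=[CH:4]C(=O)C(F)(F)F`, whose C4 carries a carbonyl group bearing a trifluoromethyl group and whose C6 is a bare methylene end. The other partner is a diene, `[CH2:8]=[CH:9][C:7](=[CH2:3])F` in the fluoro member and `[CH2:8]=[CH:9][C:7](=[CH2:3])C` in the methyl member. The two dienes differ in the group on C7 alone. C7 forms no new bond to the enone, but it stands next to C3, so the varied group sits one atom away from a forming bond. Two bonds form, C3-C6 and C8-C4, and a six-membered ring results. C9-C7 rises to a double bond, while C7-C3, C8-C9 and C4-C6 drop to single bonds. Both members are taken on the endo path, with the enone's carbonyl group s-cis to the reacting C4-C6 double bond.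

The forecaster reasoned that a methyl group on C7 would act as a mild donor and would raise the diene's highest occupied orbital. It reasoned that this would narrow the gap to the enone's empty orbital. Fluorine was thought to be ambivalent, with a lone pair that could donate into the diene and a strong withdrawal that should pull the occupied orbitals down. The forecaster judged that this would leave the fluoro diene a poorer partner for the enone than the methyl diene. The forecaster expected the methyl member to have the lower barrier, and it guessed a size for the gap.

The level is ωB97M-V/def2-TZVP//B3LYP-D3(BJ)/def2-SVP in the gas phase and the energies are given in electronic energy, unless something else is named; a barrier is counted from the separated molecules. The direction of the effect: the blind forecast that the methyl member would have the lower barrier holds: the barrier in electronic energy above the separated molecules at ωB97M-V/def2-TZVP//B3LYP-D3(BJ)/def2-SVP in the gas phase for the fluoro member, 13.2 kcal/mol, is higher than that for the methyl member, 11.1 kcal/mol. As for its size, the blind forecast of 2.0 kcal/mol for the gap by which the methyl member would lie below the other, both barriers taken in electronic energy above the separated molecules at ωB97M-V/def2-TZVP//B3LYP-D3(BJ)/def2-SVP in the gas phase, came out 0.1 kcal/mol too small, which counts as a hit. Read from one member to the other, the barrier in electronic energy above the separated molecules at ωB97M-V/def2-TZVP//B3LYP-D3(BJ)/def2-SVP in the gas phase of the fluoro member lies 2.1 kcal/mol above that of the methyl member.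

The next question concerns the two transition states, beginning with the bond that forms at C3, right beside the varied group, and its partner C8-C4 at the other end of the diene. By bond order is meant the Wiberg bond order in the IAO basis, at B3LYP-D3(BJ)/def2-SVP. Starting from the fluoro member, C8-C4 at the transition state of the fluoro member, 2.73 Å, is longer than C3-C6, 2.04 Å, and at the transition state of the fluoro member, C3-C6 is further along than C8-C4. Turning to the methyl member, C3-C6 at the transition state of the methyl member, 2.05 Å, is shorter than C8-C4, 2.73 Å, and at the transition state of the methyl member, C8-C4 is less advanced than C3-C6. Across the pair, the two members are about the same in the C8-C4 distance, the C3-C6 distance, the share of its change in bond order that C8-C4 has made and the share of its change in bond order that C3-C6 has made, all at the transition state. On the position of the saddle point along the path, the transition state is early in both members.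

At the product end of the step, the reaction energy in electronic energy between the separate, relaxed molecules of the two sides at ωB97M-V/def2-TZVP//B3LYP-D3(BJ)/def2-SVP in the gas phase for the methyl member, -47.3 kcal/mol, and that for the fluoro member, -47.0 kcal/mol, are about the same. A final pair of barriers comes from the geometry calculations themselves: the barrier in electronic energy above the separated molecules at B3LYP-D3(BJ)/def2-SVP in the gas phase for the fluoro member, 5.6 kcal/mol, is higher than that for the methyl member, 3.3 kcal/mol.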